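In `CC[C:5]#[N+:4][CH2-:2].C[C:6]#[C:9]c1c(F)c(F)c(F)c(F)c1F>>CC[C:5]1=[N:4][CH2:2][C:9](c2c(F)c(F)c(F)c(F)c2F)=[C:6]1C`, an ethyl group sits on C5, a methyl group on C6 and a pentafluorophenyl ring on C9, while C2 carries two hydrogens. As drawn, from left to right, this step is a 1,3-dipolar cycloaddition of a nitrile ylide to an alkyne. In the ylide `CC[C:5]#[N+:4][CH2-:2]`, N4 stands between C2 and C5: it is triply bonded to C5 and bears a formal positive charge, and C2 is a methylene end with a formal negative charge. In the alkyne `C[C:6]#[C:9]c1c(F)c(F)c(F)c(F)c1F`, a triple bond joins C6 and C9, and the two ring positions flanking the attachment to C9 each carry fluorine, as do the three remaining positions of that ring. Two bonds form in this step, each between one atom of the ylide and one atom of the alkyne. C5-C6 forms and joins the ethyl-bearing end of the ylide to the methyl-bearing alkyne carbon. C2-C9 forms and joins the methylene end to the alkyne carbon that bears the fluorinated ring. The product `CC[C:5]1=[N:4][CH2:2][C:9](c2c(F)c(F)c(F)c(F)c2F)=[C:6]1C` contains a new five-membered ring of four carbons and one nitrogen. In that ring, C5 and N4 share a double bond, as do C6 and C9, and neither N4 nor C2 bears a formal charge. Gas phase, electronic energies, barriers from the complex of the two partners; the geometries come from B3LYP-D3(BJ)/def2-SVP. 9.2 kcal/mol at B3LYP-D3(BJ)/def2-SVP, 11.1 kcal/mol at ωB97M-V/def2-TZVP: this step's barrier moves by +1.9 kcal/mol between the two. In its class the 61 steps computed alike have a median move of +1.2 kcal/mol; eight of ten of those steps lie between +0.5 kcal/mol and +1.9 kcal/mol: this step lies at the upper edge of that span. Take the barrier at B3LYP-D3(BJ)/def2-SVP of a next step computed alike and add the median of its class; the barrier at ωB97M-V/def2-TZVP should lie within 0.7 kcal/mol of that: it held in eight of ten or more of these steps. If nothing is added, this step's barrier at B3LYP-D3(BJ)/def2-SVP is 1.9 kcal/mol off the one at ωB97M-V/def2-TZVP; once the median is added the distance is 0.7 kcal/mol (the sum: 10.4 kcal/mol): within the allowance. The 61 steps counted include this step.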